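In `COC(=O)[C@@:7]12[C@H](CO)[C@@H](C)[C@@H:9]([CH:8]=[CH:6]1)[O:4][C:2]2=O>>COC(=O)[C:7]1=[CH:6][CH:8]=[CH:9][C@H](C)[C@H]1CO.O=[C:2]=[O:4]` the bonds that have to break are C7-C2 and C9-O4, and no bond forms between atoms that were apart: the bonds made are second bonds between atoms already joined, with C7-C6, C8-C9 and O4-C2 each rising to a double bond, while C6-C8 drops to a single bond. The reactant holds a ring of six carbon atoms with one double bond in it. Within that ring, C7 and C9 are connected one way through C6 and C8, which bear one hydrogen each, and the other way through two saturated carbons. A second connection runs outside the ring: C7 is joined to the carbonyl carbon C2, C2 is joined to the oxygen O4, and O4 is joined to C9. C7 bears no hydrogen; its fourth substituent is a methyl ester group, and the saturated ring carbon next to it bears a hydroxymethyl group. The other saturated carbon, joined to C9, bears a methyl group, and C9 bears one hydrogen. The step gives two molecules. C2 and O4 leave with the carbonyl oxygen as carbon dioxide, and the carbon ring now carries a diene that runs from C7, with the ester group on it, to C9, with its hydrogen. A card (the numbers of one class's reactions, counted together) of this reaction's class rests on 42 reactions that we have computed ourselves; each is, as drawn, a retro-Diels-Alder loss of carbon dioxide from the bicyclic adduct of a 2-pyrone and an alkene; all of them start from the adduct of a 2-pyrone and an (E)-1,2-disubstituted alkene. Electronic energies throughout, at ωB97M-V/def2-TZVP//B3LYP-D3(BJ)/def2-SVP in the gas phase; barriers are measured from the minimum at the reactant end of the path. The card's median barrier is 38.3 kcal/mol, and eight of ten of its barriers lie between 35.5 kcal/mol and 39.2 kcal/mol. For a member left out, the estimate by the others' median lies 1.2 kcal/mol from its calculated barrier on the mean; it comes within two kcal/mol for 76% of the members. Made without this reaction, the estimate is 38.3 kcal/mol. Computed, this reaction's barrier comes to 36.0 kcal/mol. Among the card's barriers this one lies inside the span that holds eight of ten. By 2.3 kcal/mol the estimate is too high: a miss larger than the card's mean error, 1.2 kcal/mol. At the saddle point, eight of ten of the card's reactions show C7-C2 at 1.77 Å to 1.89 Å; estimate 1.79 Å, calculation 1.91 Å; eight of ten of the card's reactions show C9-O4 at 2.08 Å to 2.22 Å; estimate 2.18 Å, calculation 2.07 Å.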